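A: Every bond stays in place, the stereocentre keeps its arrangement, and start and end are drawn alike: `[NH:5]([C:4]([C@H](OC(=O)CNC(=O)c1ccc(cc1)Cl)c1ccccc1)=[O:3])[c:1]1c(C(F)(F)F)cc(Cl)c[cH:2]1`.

B: What happens here is a turn around the carbon-nitrogen bond of an N-aryl amide.

A: The axis is C4-N5. On the carbonyl side, C4 carries O3 and the stereocentre, which bears a phenyl ring and an ester oxygen. That ester runs through a methylene group to a second amide, capped by a para-chlorobenzoyl group.

B: On the nitrogen side, N5 carries the single atom H5 and the aryl ring through C1. That ring has a trifluoromethyl group on the carbon beside C1, the hydrogen-bearing C2 on the other flank, and a chlorine opposite C1.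

A: The source of energies and coordinates is a neural network potential named OrbMol v2.

B: Which neighbour of N5 faces O3 at each end?

A: C1 and H5 trade places: C1 is on the side of O3 in the starting form, H5 in the final form.

B: What do the torsions read along the way?

A: The dihedral angle O3-C4-N5-H5 goes from about 175° through 71° at the top of the barrier to about 10°. The torsion O3-C4-N5-C1 passes from about 5° through -67° at the top of the barrier to about 175°.

B: Where do C1 and H5 stand relative to the carbonyl when the torsions reach their midway values?

A: At the top of the barrier C1 and H5 straddle the carbonyl plane and lean toward O3.

B: Does the axis itself stretch on the way up, and does the carbonyl respond?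

A: In the starting form C4-N5 is 1.37 Å, at the top of the barrier 1.44 Å, in the final form 1.37 Å. C4-O3 comes to 1.19 Å at the top of the barrier, against 1.21 Å in the starting form and 1.21 Å in the final form.

B: Does N5 stay flat throughout, or does it fold?

A: In the starting form the total of the bond angles around N5 is 359°, at the top of the barrier about 345°, in the final form 359°.

B: And the aryl ring, with its trifluoromethyl flank, does it hold still on its own bond?

A: A turn about N5-C1 comes with the motion. At the top of the barrier the tilt about N5-C1, counted from flat, comes to about 20°; it is about 35° in the starting form and about 65° in the final form.

B: That leaves the energies. Which scale do we read them on?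

A: The zero is the first minimum, with gas-phase electronic energy.

B: On that scale the crossing takes a barrier of 13.0 kcal/mol.

A: The barrier is that of one initial conformer.

B: And how do the two ends compare?

A: The end minus the start comes to 0.2 kcal/mol, and the two count as level.

B: Only one of the two ways over the top was calculated.

A: One last word on the footing of all these numbers. OrbMol v2 imitates ωB97M-V in def2-TZVPD.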